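I start at the reactant end of the path, with the structures as drawn and both molecules whole. The reaction is `COC(=O)[CH:2]=[N+:9]=[N-:7].C[C:8]#[CH:3]>>COC(=O)[C@@H:2]1[N:9]=[N:7][CH:3]=[C:8]1C`. The step drawn here, read from left to right, is a 1,3-dipolar cycloaddition of a diazo compound to an alkyne.

I read the left side atom by atom. C2 carries one hydrogen and the ester group, and it is double-bonded to N9. N9 is double-bonded to N7. N9 bears the formal positive charge, N7 the formal negative charge. The ester carbon is bonded to C2 and keeps its methoxy group. In the alkyne, C8 carries the methyl group and C3 carries the hydrogen, with a triple bond between them.

Now the right side. The drawn product has a ring of five atoms. Going round it, I meet C2, N9, N7, C3 and C8. So C2 is now joined to C8, and N7 is now joined to C3. Two bonds form: C2-C8 and N7-C3. C2-N9 drops to a single bond. C8-C3 drops to a double bond. The formal charges are gone on the right. The ester group stays on C2 and the methyl group stays on C8. The hydrogen on C3 stays there too. That is all I can read off the drawing. Energies and positions along the path are open, and I commit to nothing on them yet.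

I fix my terms. What follows is electronic energy at B3LYP-D3(BJ)/def2-SVP in the gas phase, with each barrier counted from the complex of the two partners, wherever nothing else is named. By bond order is meant the Wiberg bond order in the IAO basis, by charge the IAO charge.

I walk the path from the reactant end. Where does the transition state lie? 35% of the stretch of the path in which the bonds change lies before the transition state. The bonds to look at there are C2-C8 and N7-C3. Once 35% of the stretch of the path in which the bonds change lies behind, the electronic energy at B3LYP-D3(BJ)/def2-SVP in the gas phase has come to 22.9 kcal/mol above the complex of the two partners; C2-C8 measures 2.28 Å (bond order 0.29), N7-C3 measures 2.18 Å (0.32).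

How high is the climb? The calculation gives a barrier of 22.9 kcal/mol at B3LYP-D3(BJ)/def2-SVP in the gas phase, in electronic energy, above the complex of the two partners. Beside it stands a barrier of 25.5 kcal/mol at ωB97M-V/def2-TZVP//B3LYP-D3(BJ)/def2-SVP in the gas phase, in electronic energy, above the complex of the two partners.

Is the transition state early or late? Early or late is judged here by the bond orders: on average the two forming bonds have come 29% of their way at the transition state (early under 40%, late over 60%), which makes it early; the place on the way, in per cent of the stretch, is a second measure. The path has a single stage.

I go on toward the product side and read the same two pairs of atoms, C2 with C8 and N7 with C3. Once 99% of the stretch of the path in which the bonds change lies behind, the electronic energy at B3LYP-D3(BJ)/def2-SVP in the gas phase has come to 31.5 kcal/mol below the complex of the two partners; C2-C8 measures 1.57 Å (bond order 0.95), N7-C3 measures 1.54 Å (1.02). The point at 99% of that stretch is not the path's end: its energy stands 6.8 kcal/mol above the minimum at the product end of the path. The step carries a reaction energy of -38.3 kcal/mol at B3LYP-D3(BJ)/def2-SVP in the gas phase, in electronic energy, between the minima at the two ends of the path.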